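The bonds to make and break stand in the labelled drawing: `CC(C)(C)[CH2:5][N+:8]#[C-:7]>>CC(C)(C)[CH2:5][C:7]#[N:8]`. The step drawn here, read from left to right, is a rearrangement of an isocyanide to a nitrile. C5-C7 forms and C5-N8 breaks. The left side is `CC(C)(C)[CH2:5][N+:8]#[C-:7]`: a methylene carbon, C5, carries a tert-butyl group and is bonded to N8. N8 bears a formal positive charge and is joined by a triple bond to C7, the end atom of the chain, which bears a formal negative charge. The right side is `CC(C)(C)[CH2:5][C:7]#[N:8]`: here C5 holds C7, and N8 is the end atom, joined to C7 by a triple bond. Neither C7 nor N8 bears a formal charge on this side. At C5 the partner changes from a nitrogen to a carbon; C7 changes from one bonded neighbour to two, and N8 from two to one.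

Only the level of the energy changes: the geometries are those of B3LYP-D3(BJ)/def2-SVP; the comparison is of electronic energies in the gas phase; each reaction energy is taken between the reactant and the product, each at its lowest located minimum. This step's reaction energy is -19.9 kcal/mol at B3LYP-D3(BJ)/def2-SVP and -21.4 kcal/mol at B3LYP-D3(BJ)/def2-TZVP: the reaction energy shifts by -1.5 kcal/mol. Within the class, over 192 counted steps, shifts run from -1.7 kcal/mol to -1.3 kcal/mol in eight cases of ten, with a median of -1.6 kcal/mol; this step, one of those counted, lies inside that span. With a further step of this class in hand, take 1.6 kcal/mol off its reaction energy at B3LYP-D3(BJ)/def2-SVP to estimate the one at B3LYP-D3(BJ)/def2-TZVP; the margin is 0.3 kcal/mol (how far the span above reaches from its median); it is the shift's spread that the margin measures: how near either level comes to the true value is another matter. For this step the rule yields -19.9 kcal/mol less 1.6 kcal/mol, that is -21.5 kcal/mol; the value computed at B3LYP-D3(BJ)/def2-TZVP is -21.4 kcal/mol, a gap of 0.1 kcal/mol, inside the margin.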